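`N[C:4](=O)[O:1]O.N[C:3](O)=[O:5]`

Question: which bonds change when these two molecules combine, and how high is the barrier of the step? As drawn, C4 bears an amino group and a carbonyl oxygen besides O1, and O1 bears a hydroxyl group; C3 bears an amino group and a hydroxyl group besides its double bond to O5. The reaction is `N[C:4](=O)[O:1]O.N[C:3](O)=[O:5]>>N[C@:3](O)([O:5][C:4](N)=O)[O:1]O`. In this step, as in every member of its class, two carbon-oxygen bonds form, a carbon-oxygen bond breaks and a carbon-oxygen double bond becomes a single bond; the members are steps that start from two molecules, all from a public data set and recomputed here. In the steps of one class the same bonds change and the same ones share an atom; the members have at most 10 non-hydrogen atoms.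

The molecule `N[C:4](=O)[O:1]O` is peroxycarbamic acid, and `N[C:3](=[O:5])O` is carbamic acid. In the peroxy acid, C4-O1 breaks, and each of its two atoms takes a new partner in the carbonyl unit of carbamic acid. O1-C3 forms, a new bond from the peroxide oxygen to the acid's carbon. C4-O5 forms, a new bond from the carbamoyl carbon to the acid's carbonyl oxygen. C3-O5 drops to a single bond. At the saddle point the reacting atoms O1, C3, O5 and C4 form a ring of four atoms. In the product, `N[C:4](=O)[O:5][C@:3](N)(O)[O:1]O`, C3 bears four singly bonded neighbours: the amino group, the hydroxyl group, O5 and O1, and O5 now links C3 to C4.

Gas phase, electronic energies, barriers from the separated molecules; the geometries come from B3LYP-D3(BJ)/def2-SVP. Between B3LYP-D3(BJ)/def2-SVP and ωB97M-V/def2-TZVP this step's barrier moves by +6.8 kcal/mol: from 38.7 kcal/mol to 45.5 kcal/mol. For that change the class's median is +2.9 kcal/mol over 102 steps computed alike; eight of ten lie between +1.4 kcal/mol and +4.6 kcal/mol; this step lies over the upper end of that span. The barrier at B3LYP-D3(BJ)/def2-SVP with the class's median added came within 1.7 kcal/mol of the barrier at ωB97M-V/def2-TZVP in eight of ten or more of these steps: allow for as much on a next step of the class. If nothing is added, this step's barrier at B3LYP-D3(BJ)/def2-SVP is 6.8 kcal/mol off the one at ωB97M-V/def2-TZVP; adding the median gives 41.6 kcal/mol and leaves 3.9 kcal/mol: outside the allowance. This step is one of the 102 steps counted.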